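`OC[C@@H:8]1[O:4][CH2:7][CH2:3][CH2:6]1`

Four bonds carry this step. C8-H6 forms. C6-H6 breaks, C3-C7 breaks and C8-O4 breaks. Beside them, C6-C3 rises to a double bond and C7-O4 rises to a double bond.

The starting material is `OC[C@H]1CCCO1`, drawn with labels as `OC[C@@H:8]1[O:4][CH2:7][CH2:3][CH2:6]1`. It is a saturated ring of five atoms, one of them the oxygen O4, with a hydroxymethyl group on C8. Going round, C8 is joined to O4, O4 to C7, C7 to C3, C3 to C6, and C6 back to C8. Cutting C8-O4 and C3-C7 frees O4 and C7 as a piece of their own, which is `C=O`. What remains is the chain C8, C6, C3 with the hydroxymethyl group still on C8. H6 moves from C6 to its neighbour C8, and the chain becomes `C=CCCO`. At the saddle point the reacting atoms form a ring of six atoms.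

The saddle point and the minima on both sides of it were optimised at B3LYP-D3(BJ)/def2-SVP in the gas phase. The two other levels are single points on those geometries. How high is the climb for a step that cuts three bonds and shifts a hydrogen in one go? And by how much does the answer differ when the energy is taken at another level?

A word on the bookkeeping before any energy appears: energies are given in electronic energy at B3LYP-D3(BJ)/def2-SVP in the gas phase, unless something else is named, and a barrier is counted from the minimum at the reactant end of the path.

The shifts come ahead of the barriers. For this saddle point, in electronic energy in the gas phase, the change from B3LYP-D3(BJ)/def2-SVP to M06-2X/def2-TZVP//B3LYP-D3(BJ)/def2-SVP raises the barrier, counted from the minimum at the reactant end of the path, by 4.5 kcal/mol. With the third level in turn, in electronic energy in the gas phase, the change from B3LYP-D3(BJ)/def2-SVP to ωB97M-V/def2-TZVP//B3LYP-D3(BJ)/def2-SVP raises the barrier, counted from the minimum at the reactant end of the path, by 3.9 kcal/mol.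

Now the barriers themselves, in the same order of levels. For the opening of this ring, the barrier in electronic energy above the minimum at the reactant end of the path in the gas phase, always with the saddle point and the minima on both sides as optimised at B3LYP-D3(BJ)/def2-SVP, comes to 85.0 kcal/mol at B3LYP-D3(BJ)/def2-SVP, 89.5 kcal/mol at M06-2X/def2-TZVP and 88.9 kcal/mol at ωB97M-V/def2-TZVP.

What is the price of the products against the starting ring? At the geometry's own level the calculation finds a 26.0 kcal/mol reaction energy in electronic energy between the minima at the two ends of the path at B3LYP-D3(BJ)/def2-SVP in the gas phase. The second level has a 29.0 kcal/mol reaction energy in electronic energy between the minima at the two ends of the path at M06-2X/def2-TZVP//B3LYP-D3(BJ)/def2-SVP in the gas phase. The third level comes to a 28.9 kcal/mol reaction energy in electronic energy between the minima at the two ends of the path at ωB97M-V/def2-TZVP//B3LYP-D3(BJ)/def2-SVP in the gas phase.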